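The forecaster thought at once of the lone pairs on the phenoxy oxygen beside the ring. The step as drawn is `C[C:4]1=[CH:6][C:3](=O)[C@H:8]1Oc1ccccc1>>C/[C:4]([CH:6]=[C:3]=O)=[CH:8]\Oc1ccccc1`. On the left stands a four-membered ring of C3, C6, C4 and C8. C3 carries the carbonyl oxygen, C4 carries the methyl group, and C8 carries the phenoxy group and one hydrogen. On the right the ring is gone. C3-C8 breaks, C3-C6 rises to a double bond, C4-C8 rises to a double bond, and C6-C4 drops to a single bond. The methyl and phenoxy groups stay on their carbons.

As drawn, from left to right, this step is an electrocyclic ring opening of a cyclobutenone to a vinylketene.

The forecaster reasoned that the phenoxy group would turn outward as the ring opened. An inward turn would push its lone pair into the electron-rich end of the breaking bond, and the forecaster judged that path the poorer one. The forecaster argued that the parent ring would pay for the loss of a full single bond and would get only slight stabilization from the ketene. The forecaster reasoned that the outward phenoxy group should lower the barrier through its lone pair. The methyl group on C4 should add a small stabilization of the forming diene. The forecaster concluded that the barrier would sit somewhat below that of the parent ring.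

For the shape of the saddle point, the forecaster pictured C3-C8 stretched well past its starting length, with the rest of the ring only partly flattened and twisted. The phenoxy group should bring the saddle point somewhat earlier than in the unsubstituted ring. Bond breaking should be well on its way there, and the conjugated shape of the product should still be distant. The forecaster concluded that the transition state would be central, since the reaction should be close to thermoneutral overall.

The optimised structures give C3-C8 measuring 1.58 Å at the reactant end of the path and C3-C8 measuring 2.09 Å at the transition state. The forecast of 2.10 Å for C3-C8 came out 0.01 Å too long, which counts as a hit.

The path has a single stage. For the electronic side of the saddle point, by bond order is meant the Wiberg bond order in the IAO basis, by charge the IAO charge, at B3LYP-D3(BJ)/def2-SVP. Among the changing bonds, the calculation has C3-C8 with a bond order of 0.40 at the transition state, and C3-C8 has made 57% of its change in bond order. The three remaining bonds stand as C3-C6 with a bond order of 1.36, C4-C8 with a bond order of 1.30 and C6-C4 with a bond order of 1.37. The blind forecast that the transition state would be central holds: this is a central transition state.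

Now for the energy of the step. Here barriers are counted from the reactant at its lowest located minimum; unless something else is named they are given in electronic energy, in the gas phase, at ωB97M-V/def2-TZVP//B3LYP-D3(BJ)/def2-SVP. Between ring and open chain the calculation has a reaction energy in electronic energy between the separate, relaxed molecules of the two sides at ωB97M-V/def2-TZVP//B3LYP-D3(BJ)/def2-SVP in the gas phase that comes to -0.1 kcal/mol.

A continuum around the molecule comes next. Going from the gas phase to the SMD (solvation model based on density) continuum model of acetonitrile at B3LYP-D3(BJ)/def2-SVP, in electronic energy, raises the barrier, counted from the reactant at its lowest located minimum, by 2.1 kcal/mol. The second medium deserves a line as well: going from the gas phase to the SMD (solvation model based on density) continuum model of toluene at B3LYP-D3(BJ)/def2-SVP, in electronic energy, raises the barrier, counted from the reactant at its lowest located minimum, by 1.3 kcal/mol.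

Turning to the height of the barrier itself, keeping the structures of the saddle point and of the minima on both sides as B3LYP-D3(BJ)/def2-SVP gave them, the barrier in electronic energy above the reactant at its lowest located minimum in the gas phase is 22.5 kcal/mol at B3LYP-D3(BJ)/def2-SVP, 21.1 kcal/mol at B3LYP-D3(BJ)/def2-TZVP, 24.9 kcal/mol at PBE0-D3(BJ)/def2-SVP, 27.1 kcal/mol at ωB97X-D/def2-SVP and 25.6 kcal/mol at ωB97M-V/def2-TZVP. The blind forecast of 23.0 kcal/mol for the barrier in electronic energy above the reactant at its lowest located minimum at ωB97M-V/def2-TZVP//B3LYP-D3(BJ)/def2-SVP in the gas phase came out 2.6 kcal/mol too low.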